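Let us put both up on the board: the first reaction, `C/[C:10](O)=[CH:8]\[CH:1]=[O:4].C[CH3:7]>>C[C:10](O)(/[CH:8]=[CH:1]\[OH:4])[CH2:7]C`, and the second reaction, `C/[CH:6]=[CH:5]/O.C[NH:3][CH:11]=O>>C[C@H:6]([C@@H:5](O)[CH:11]=O)[NH:3]C`. We begin with the first reaction and read its left side. One molecule is a chain of four carbons. A methyl group stands at one end on C10, and C10 also carries a hydroxyl group and a double bond to C8. C8 is joined to C1, and C1 closes the chain with a hydrogen and a double bond to O4, which makes that end an aldehyde. So we have an enol and an aldehyde in one small molecule, linked through C8. The other molecule is ethane, and we follow two of its atoms: C7, one of its carbons, and H7, one of the hydrogens on C7.

Now the bonds. Two bonds form and one breaks. C7-C10 forms, and the ethane carbon attaches to the carbon of the enol that bears the hydroxyl group. O4-H7 forms, and the hydrogen arrives on the aldehyde oxygen. C7-H7 breaks, and H7 leaves the ethane carbon for good. Three further bonds change along the chain. C10-C8 drops to a single bond. C1-C8 rises to a double bond. C1-O4 drops to a single bond. Read along the chain, the two double bonds of the left side give way to one double bond between C8 and C1. Going round, the reacting atoms are C7, C10, C8, C1, O4 and H7, and at the saddle point they form a ring of six atoms.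

On the right stands one molecule. C10 now has four neighbours: its methyl group, its hydroxyl group, C8, and the ethyl group that the ethane has become. O4 sits on C1 as a second hydroxyl group. The aldehyde of the start is gone, a fresh enol stands at the far end of the chain, and the two carbon pieces are now one branched skeleton of six carbons.

The level is ωB97M-V/def2-TZVP on geometries from B3LYP-D3(BJ)/def2-SVP in the gas phase throughout; each barrier is counted from the separated molecules. Temperature 298.15 K; zero-point and thermal terms from a frequency calculation at B3LYP-D3(BJ)/def2-SVP. For the first reaction, in kcal/mol: 50.3 in electronic energy, 49.1 with zero-point energy, 48.1 as an enthalpy, 60.5 as a free energy (harmonic, 1 atm), 58.7 as a free energy (low modes after Grimme, 1 M).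

The second reaction starts from another pair of molecules. One partner is a three-carbon enol: a methyl group on C6, a double bond from C6 to C5, and a hydroxyl group on C5. The other partner is a small amide. N3 carries a methyl group and a hydrogen and is joined to C11, and C11 is a formyl carbon with its own hydrogen and its double bond to oxygen.

Again two bonds form and one breaks. C11-C5 forms, a new carbon-carbon bond at the carbon of the enol that bears the hydroxyl group. N3-C6 forms, at the other carbon of the old double bond. N3-C11 breaks, and the formyl group parts from the nitrogen. C5-C6 drops to a single bond. Going round, the reacting atoms are C11, C5, C6 and N3, and at the saddle point they form a ring of four atoms. Nothing happens to any hydrogen in the drawing: the one on N3 stays on N3, and the formyl hydrogen stays on C11.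

The right side is again one molecule. C5 now holds its hydroxyl group, a hydrogen and the formyl group, and C6 holds its methyl group, a hydrogen and N3. The amide link has gone, an amine nitrogen and an aldehyde stand in its place, and the drawing marks C5 and C6 as stereocentres.

The barrier of the second reaction, kind by kind, in kcal/mol: 51.3 (electronic energy), 52.7 (with zero-point energy), 51.5 (enthalpy), 66.0 (free energy, harmonic, 1 atm), 64.1 (free energy, low modes after Grimme, 1 M).

Each drawing has two molecules on its left and one on its right. From 1 atm to 1 M both free-energy barriers fall by 1.9 kcal/mol at 298.15 K (RT ln 24.46): in each reaction two molecules become one saddle point. Apart from the standard state, the last step moves the first reaction's barrier by +0.1 and the second's by 0.0 kcal/mol: the low modes' treatment after Grimme.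

Now we lay the drawings next to each other. Both left sides hold an enol and a carbonyl group. Both right sides hold a new carbon-carbon bond at the carbon that carries the enol's hydroxyl group. Each drawing has eight heavy atoms, and in each two bonds form and one breaks. After that the likeness ends. The enol's partner in the first reaction is a hydrocarbon, and in the second reaction it is an amide with a nitrogen in it. The ring of reacting atoms has six members in the first reaction and four in the second. In the first reaction the carbonyl group is lost to a new enol, and in the second the formyl group remains whole and moves from one atom to another. The bond that breaks joins carbon to hydrogen in the first reaction and carbon to nitrogen in the second. Counting off the drawings gives twelve bonds to hydrogen on the left of the first reaction, six in each molecule, and eleven on the left of the second, six in the enol and five in the amide.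

Side by side on the board, in the first reaction a hydrogen is among the atoms whose bonds form or break, in the second reaction none is; both start from two molecules and end as one; the two are paired because their electronic barriers lie within 5.0 kcal/mol, their heavy atoms within three, they share no molecule and are not of one class. The two barriers, within 1.0 kcal/mol of each other in electronic energy, lie 5.4 kcal/mol apart in free energy (low modes after Grimme, 1 M), the second reaction's the higher. Zero-point energy gives -2.6, the step to enthalpy +0.2, the step to free energy -2.1 and the last step +0.1 kcal/mol to the first reaction's barrier less the second's: in sum -4.4 kcal/mol, from -1.0 kcal/mol in electronic energy to -5.4 kcal/mol in free energy (low modes after Grimme, 1 M); a plus raises the first reaction's barrier against the second's. No other step moves the gap as far as zero-point energy does; among pairs of this kind (a hydrogen at the changing bonds in one reaction alone; both from two molecules to one) drawn as this one is, computed alike, in which one step leads at all, it is that step in 57 of every 100. Zero-point energy shifts the first reaction's barrier by -1.2 and the second reaction's by +1.4 kcal/mol; 2.6 kcal/mol lies between the two steps, and the lower one is the first reaction's.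

Back on the left of the arrow, C7-H7 sits at one end of the ethane. In the calculation, above 2,500 cm-1 the first reaction has twelve modes in the two separate molecules and eleven at the saddle point, the second eleven and eleven; in both the first count equals the number of bonds to hydrogen atoms; the first reaction has one such mode fewer at its saddle point and one bond to hydrogen that breaks, C7-H7; the second reaction has none fewer and none that breaks. Sorting the hydrogen stretches from everything else, the first reaction's zero-point step has -4.2 from the modes above 2,500 cm-1 and +3.0 kcal/mol from all other modes together, the second's -0.7 and +2.1 kcal/mol: the part of the modes above 2,500 cm-1 is the lower in the first reaction, by 3.5 kcal/mol. Looking again at the hydrogen that travels from the ethane to the aldehyde oxygen in the first reaction and at the heavy atoms that trade partners in the second, in this pair, as in 67 of 100 of its kind, the lower zero-point step is that of the reaction with a hydrogen among the atoms whose bonds form or break; here every pair of the kind is counted, whichever step leads, and only the two zero-point steps are compared. Stretches of bonds to hydrogen make up the modes above 2,500 cm-1; the first reaction's saddle point has one such stretch fewer than the two separate molecules, that of the bond to hydrogen that breaks, and that stretch's zero-point energy comes off the barrier; all other modes together take back 0.9 kcal/mol of the 3.5 kcal/mol that the modes above 2,500 cm-1 put between the two zero-point steps.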